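`C/[CH:1]=[N+:7](/C)[O-:4].C/[N:8]=[CH:5]/CC(F)F>>C[C@@H:1]1[N:7](C)[O:4][C@H:5](CC(F)F)[N:8]1C`

`C/[CH:1]=[N+:7](/C)[O-:4].C/[N:8]=[CH:5]/CC(F)(F)F>>C[C@H:1]1[N:7](C)[O:4][C@@H:5](CC(F)(F)F)[N:8]1C`

The pair shown is made of two reactions of a single class: from left to right as drawn, a 1,3-dipolar cycloaddition of a nitrone to an imine each time.

The single change between the two reactions is one atom of the imine: where the difluoromethyl member has a hydrogen on the terminal carbon of the side chain, the trifluoromethyl member has a fluorine. On the left-hand side of each reaction stand two separate molecules. One is the nitrone, in which C1 carries a methyl group and a double bond to N7; N7 bears a positive formal charge, a methyl group and O4, which bears a negative formal charge. The other is the imine, with a methyl group on N8 and a double bond from N8 to C5. On the right-hand side stands one molecule, a ring of five atoms in the sequence C1, N7, O4, C5, N8, with no formal charges. Two new bonds close this ring in both members: C1-N8 and O4-C5. The double bonds C1-N7 and N8-C5 each drop to a single bond. The changed group stands further off, on a methylene that is bonded to C5 on both sides, as a chain atom of the imine on the left and as a substituent of the ring on the right.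

Lower means more negative or less positive, and a lower member is named only where the two differ by more than 1.0 kcal/mol; both reaction energies are defined alike: the difference between the separate, relaxed molecules of the two sides, with the left-hand side subtracted; structures are not part of the comparison: reactants and products are those of B3LYP-D3(BJ)/def2-SVP, and so are the harmonic frequencies; the four reaction energies are computed at B3LYP-D3(BJ)/def2-SVP for the gas phase; in the free energies the temperature is 298.15 K and each molecule is an ideal gas at 1 atm; a product that is one molecule has less free motion than the two reactants had, and only the free energy counts that loss of entropy. For the reaction energy in electronic energy the calculation returns -24.8 kcal/mol for the difluoromethyl member and -23.6 kcal/mol for the trifluoromethyl member: a difference of 1.2 kcal/mol, and the difluoromethyl member lies lower. In free energy, -5.8 kcal/mol is computed as the reaction energy of the difluoromethyl member, -5.5 kcal/mol as that of the trifluoromethyl member: a difference of 0.3 kcal/mol, too close to call. The trifluoromethyl member's reaction energy less the difluoromethyl member's equals the energy of an exchange on paper, in which the trifluoromethyl member's reaction runs forwards and the difluoromethyl member's backwards. As the kind of energy changes, the difluoromethyl member's reaction energy shifts by +19.0 kcal/mol, the trifluoromethyl member's by +18.1 kcal/mol; that takes the difference from +1.2 kcal/mol to +0.3 kcal/mol: a change of 0.9 kcal/mol. From 44 reactions of this class 30 pairs were formed and counted: the median sizes are 17.4 kcal/mol for the shift of a reaction energy and 0.3 kcal/mol for the change of a difference; in eight pairs out of ten the change stays at 0.9 kcal/mol or less; ranking is possible in electronic energy for 23 pairs: in free energy the ranking comes out the same in 21, opposite in none, too close to call in 2; this pair was itself counted. Looking ahead to the next pair of this class, take the difference as it stands in electronic energy and use that value in free energy: eight pairs out of ten stay within 0.9 kcal/mol; the ranking is kept in 21 of 23 ranked pairs; for a single reaction energy the median shift is 17.4 kcal/mol, two times the difference's 0.3 kcal/mol or more; whether the harmonic treatment is right in itself, these counts do not say. In this pair the difference changes by 0.9 kcal/mol, within the rule's 0.9 kcal/mol; the ranking that can be given in electronic energy, with the difluoromethyl member lower, is too close to call in free energy.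

How often such an estimate holds was counted on some computed cases of the class; for further cases it may hold less often.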